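As drawn, `[H]/N=[C:5](N)\[N+:9](N)=[C-:7]\C>>[H]/N=[C:5](N)\[C:7](C)=[N:9]\N` places an imino group and an amino group on C5, a methyl group on C7 and a second amino group on N9. What changes in this step is this: a carbon-carbon bond forms and a carbon-nitrogen bond breaks; the class of this step holds steps that start from one molecule, taken from a public data set and computed anew, that share one pattern of such changes with it. For the class it counts which bonds change and which of them share an atom, nothing else in the molecule; no member has more than 10 non-hydrogen atoms. The reactant is a single acyclic molecule, neutral overall, with two opposite formal charges on neighbouring atoms: plus on N9 and minus on C7. N9 has three neighbours, namely C5, the nitrogen of its amino group and C7, and a double bond joins it to C7. C7 has two neighbours, N9 and the carbon of its methyl group. C5 is a carbon with three nitrogen neighbours: the imino nitrogen, which is double-bonded to C5 and bears one hydrogen, the amino nitrogen, and N9. C5 and C7 share N9 as their common neighbour and have no bond between them. In this step C5-C7 forms and C5-N9 breaks, and C5 is the atom common to both changing bonds. The product, `[H]/N=[C:5](N)\[C:7](C)=[N:9]\N`, carries no formal charges. Its new carbon-carbon bond gives C5 a carbon neighbour where N9 stood, C7 now bears C5, its methyl group and a double bond to N9, and N9 bears C7 and its amino group. Measured from the minimum at the reactant end of the path, the two barriers share one level, B3LYP-D3(BJ)/def2-SVP, which also gave geometries and harmonic frequencies; the gas counts as ideal, 1 atm, 298.15 K; in this class one molecule passes through the saddle point. Three terms lead from the electronic barrier to the free energy of activation: zero-point energy, thermal enthalpy, and minus the temperature times the entropy, each as a change. The electronic barrier of this step, 36.4 kcal/mol, becomes 35.4 kcal/mol in free energy: the correction amounts to -1.0 kcal/mol. Counted over 135 of the class's steps, the correction has a median of -1.6 kcal/mol; the middle four fifths reach from -3.1 kcal/mol to -0.2 kcal/mol; the step told here lies inside that range. A margin of 1.5 kcal/mol around the electronic barrier less 1.6 kcal/mol took in at least four in five of these steps: keep it for a further step. Checked on this step itself: 34.8 kcal/mol from the rule, 35.4 kcal/mol from the calculation, a distance of 0.6 kcal/mol, inside the margin.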